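`O=c1o[cH:7][cH:4][c:8](C(F)(F)F)[cH:6]1.CO[C:1]#[C:2]C>>CO[C:1]1=[C:2](C)[C@@H:7]2OC(=O)[C@H:6]1[C:8](C(F)(F)F)=[CH:4]2`

`C[c:8]1[cH:4][cH:7]oc(=O)[cH:6]1.CO[C:1]#[C:2]C>>CO[C:1]1=[C:2](C)[C@@H:7]2OC(=O)[C@H:6]1[C:8](C)=[CH:4]2`

Taken from left to right as drawn, each of the two reactions is a Diels-Alder reaction of a 2-pyrone with an alkyne.

Same in both reactions: the left-hand side holds the alkyne, with a methoxy group on C1 and a methyl group on C2, and a six-membered pyrone ring. In that ring the oxygen links C7 to the carbonyl carbon, the carbonyl carbon is bonded to C6, and the path from C7 to C6 the other way round runs through C4 and C8. The right-hand side is one bicyclic molecule: a six-membered carbon ring of C1, C2, C7, C4, C8 and C6, bridged between C7 and C6 by the ring oxygen and the carbonyl carbon.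

Two bonds form, C6-C1 and C7-C2, and no link between two atoms is gone. C1-C2 is a triple bond on the left-hand side and a double bond on the right-hand side. In the pyrone as drawn, C6-C8 and C4-C7 are double bonds; each drops to a single bond, and C8-C4 rises to a double bond.

The one group that is changed sits on C8: a trifluoromethyl group in the trifluoromethyl member, a methyl group in the methyl member. On the left-hand side, C8 is an atom whose ring bonds change, and it is next to C6, which takes up a new bond; C4 stands between C8 and C7. On the right-hand side the group is on C8 at the double bond to C4, with C6 as its neighbour.

The structures of reactants and products were optimised once, at B3LYP-D3(BJ)/def2-SVP, and their harmonic frequencies come from that level too; for both members the reaction energy is taken between the separate, relaxed molecules of the two sides, right-hand side less left-hand side; only the kind of energy changes; level and medium stay B3LYP-D3(BJ)/def2-SVP and the gas phase; lower means further towards the negative; at 1.0 kcal/mol or less apart, two reaction energies are too close to call; in the zero-point-corrected energy each molecule's electronic energy is raised by the zero-point energy of its harmonic vibrations.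

The reaction energies in electronic energy are -46.2 kcal/mol (the trifluoromethyl member) and -42.6 kcal/mol (the methyl member): the trifluoromethyl member is lower in reaction energy by 3.6 kcal/mol.

The trifluoromethyl member has a reaction energy of -42.0 kcal/mol in the zero-point-corrected energy, the methyl member one of -38.5 kcal/mol; the trifluoromethyl member's reaction energy is the lower of the two, by 3.5 kcal/mol.

On paper, the methyl member's reaction forwards and the trifluoromethyl member's backwards add up to an exchange, whose energy is the methyl member's reaction energy less the trifluoromethyl member's.

The trifluoromethyl member's reaction energy shifts by +4.2 kcal/mol between electronic energy and the zero-point-corrected energy; the methyl member's shifts by +4.1 kcal/mol; with its sign, the difference is +3.6 kcal/mol before and +3.5 kcal/mol after the change, 0.1 kcal/mol apart.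

From 320 reactions of this class 550 pairs were formed and counted: one reaction energy shifts by 4.2 kcal/mol and a pair's difference by 0.2 kcal/mol (median sizes); in eight pairs out of ten the difference changes by 0.6 kcal/mol at most; 430 pairs can be ranked in electronic energy, and in the zero-point-corrected energy the ranking is unchanged in 407, reversed in none and lost, as too close, in 23; this pair was itself counted for the class.

Looking ahead to the next pair of this class, take the difference in the zero-point-corrected energy to be its value in electronic energy: within 0.6 kcal/mol of that value eight times out of ten; the ranking is kept in 407 of 430 ranked pairs; one reaction energy alone shifts by 4.2 kcal/mol in the median, at least double the 0.2 kcal/mol of a difference; the counts compare one setting with the other and give no verdict on the harmonic treatment.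

In this pair the difference changes by 0.1 kcal/mol, within the rule's 0.6 kcal/mol; in electronic energy as in the zero-point-corrected energy, the lower reaction energy belongs to the trifluoromethyl member.

How often such an estimate holds was counted on some computed cases of the class; for further cases it may hold less often.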